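Bonds to make and break in `[CH2:2]=[N+:5]=[N-:7].CCN(C)[C:9]#[N:4]>>CCN(C)[C:9]1=[N:4][N:7]=[N:5][CH2:2]1`: C2-C9 and N7-N4 are the new bonds, and no atom leaves its partner outright. As drawn, from left to right, this step is a 1,3-dipolar cycloaddition of a diazo compound to a nitrile. On the left stands diazomethane, `[CH2:2]=[N+:5]=[N-:7]`: C2 is a methylene end with two hydrogens, double-bonded to N5, which carries the formal plus charge, and N5 is double-bonded to the terminal N7, which carries the formal minus charge. Its partner, `CCN(C)[C:9]#[N:4]`, has a cyano group, C9 triple-bonded to N4; C9 also carries a nitrogen bearing one methyl and one ethyl group, and N4 has no other substituent. On the right, `CCN(C)[C:9]1=[N:4][N:7]=[N:5][CH2:2]1` is one neutral molecule with a five-membered ring of two carbons and three nitrogens. C2-N5 drops to a single bond, and C9-N4 is drawn double there, down from triple.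

Only the level of the energy changes: the geometries are those of B3LYP-D3(BJ)/def2-SVP; all energies are electronic energies in the gas phase; reaction energies are differences between the separate, relaxed molecules of the two sides. From B3LYP-D3(BJ)/def2-SVP to ωB97M-V/def2-TZVP this step's reaction energy goes from -24.5 kcal/mol to -26.9 kcal/mol: the reaction energy shifts by -2.4 kcal/mol. For this class (63 counted steps), the median shift is -2.8 kcal/mol and eight of ten fall between -4.2 kcal/mol and -0.4 kcal/mol; this step is among those counted and lies inside that span. For a further step of this class, take 2.8 kcal/mol off the value at B3LYP-D3(BJ)/def2-SVP, and the result estimates its reaction energy at ωB97M-V/def2-TZVP; the margin is 2.4 kcal/mol, that span's farthest reach from its median; what the margin covers is the shift's spread among the counted steps, not the error of either level. This step by the rule: -24.5 kcal/mol less 2.8 kcal/mol comes to -27.3 kcal/mol, where ωB97M-V/def2-TZVP gives -26.9 kcal/mol, 0.4 kcal/mol away, inside the margin.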